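Study notes on one step, as drawn: `CC(C)/[CH:7]=[S+:9]/[O-:6].CCO[C:1](C)=[CH2:8]>>CCO[C@@:1]1(C)[O:6][S:9][C@@H:7](C(C)C)[CH2:8]1`.

The forecaster pictured a three-atom dipole spanning C7, S9 and O6, with C1 and C8 as the two-carbon component that meets it. As drawn, from left to right, this step is a 1,3-dipolar cycloaddition of a sulfine (a thiocarbonyl oxide) to an alkene. Partner A is `CC(C)/[CH:7]=[S+:9]/[O-:6]`, which bears O6, C7 and S9, and partner B is `[CH2:8]=[C:1](C)OCC`, which bears C1 and C8. Reading the drawing before anything else: C7 carries the isopropyl group and one hydrogen, S9 sits between C7 and O6, C1 carries the ethoxy group and the methyl group, and C8 is the methylene end of the alkene. C7-C8 forms and O6-C1 forms, which closes a ring of five atoms: C1, O6, S9, C7 and C8.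

The forecaster reasoned that C1 would be the cation-stabilized end of the alkene, with C8 as the nucleophilic terminus. It reasoned that C7 should be the electrophilic end of the dipole and that O6 should be the nucleophilic end. That pairing should put C7-C8 ahead of O6-C1. The forecaster expected O6-C1 to be still long at the saddle point. The forecaster expected the barrier to come mainly from an electronic mismatch, with a dipole that would not be strongly activated. Partner B should be electron rich and C7 should be only moderately electrophilic. A long O6-C1 distance and a partly formed C7-C8 should place the transition state early on the path.

On to the calculation. The path runs in one stage. The reacting atoms form a ring of five atoms at the transition state, and the shape is exo, with the methyl group as reference. The saddle point carries a single imaginary frequency of 309i cm-1. Of the stretching of the two forming bonds in the imaginary mode, C7-C8 makes up 76%.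

Take the new carbon-carbon bond. The saddle point has a C7-C8 distance of 2.10 Å at the transition state. The forecast of 2.15 Å for C7-C8 is 0.05 Å longer than the calculated value and counts as a hit. At the other end, the path closes with a C7-C8 distance of 1.55 Å at the product end of the path. Now the new carbon-oxygen bond. Here the saddle point has an O6-C1 distance of 2.60 Å at the transition state. The forecast of 2.60 Å for O6-C1 is exactly the calculated value and counts as a hit. That same pair of atoms ends at an O6-C1 distance of 1.42 Å at the product end of the path.

A convention for what comes next: bond orders are Wiberg bond orders in the IAO basis and charges are IAO charges, at B3LYP-D3(BJ)/def2-SVP. At the saddle point the forming bonds stand at a bond order of 0.45 for C7-C8 at the transition state and a bond order of 0.15 for O6-C1. Among the bonds already present in the partners, the calculation has a bond order of 1.28 for C7-S9, a bond order of 1.43 for C8-C1 and a bond order of 1.11 for S9-O6. How far along is each forming bond? C7-C8 stands at 44% of its change in bond order, and O6-C1 stands at 16% of its change in bond order. The two forming bonds have made 30% of their change in bond order on average. The blind forecast that the transition state would be early holds: the saddle point is early. As for the sequence, along the path C7-C8 changes before O6-C1. C7-C8 is further along than O6-C1 at the transition state, with a synchronicity of 0.54 at the transition state.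

For charges, each atom needs its reactant value beside it. The dipole's carbon shows C7 with a charge of -0.36 e at the reactant end of the path and C7 with a charge of -0.26 e at the transition state. The methylene end shows C8 with a charge of -0.39 e at the reactant end of the path and C8 with a charge of -0.33 e at the transition state. On the oxygen there is O6 with a charge of -0.81 e at the reactant end of the path and O6 with a charge of -0.83 e at the transition state. The carbon bearing the ethoxy group has C1 with a charge of 0.22 e at the reactant end of the path and C1 with a charge of 0.27 e at the transition state.

On the frontier orbitals, the calculation has the HOMO of partner B at -6.0 eV at B3LYP-D3(BJ)/def2-SVP facing the LUMO of partner A at -1.9 eV at B3LYP-D3(BJ)/def2-SVP. The gap from the HOMO of partner B to the LUMO of partner A at B3LYP-D3(BJ)/def2-SVP, 4.1 eV, is smaller than the gap from the HOMO of partner A to the LUMO of partner B at B3LYP-D3(BJ)/def2-SVP, 7.5 eV.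

Now the energetics. Unless something else is named, an energy here is a free energy (low modes after Grimme, 1 atm) at PBE0-D3(BJ)/def2-TZVP on geometries from B3LYP-D3(BJ)/def2-SVP in the gas phase, and a barrier is counted from the complex of the two partners. Across the whole step the calculation arrives at a reaction energy in free energy (low modes after Grimme, 1 atm) between the minima at the two ends of the path at PBE0-D3(BJ)/def2-TZVP//B3LYP-D3(BJ)/def2-SVP in the gas phase that comes to -28.9 kcal/mol. How high is the saddle point? The climb to it is a 15.1 kcal/mol barrier in free energy (low modes after Grimme, 1 atm) above the complex of the two partners at PBE0-D3(BJ)/def2-TZVP//B3LYP-D3(BJ)/def2-SVP in the gas phase. The blind forecast of 17.0 kcal/mol for the barrier in free energy (low modes after Grimme, 1 atm) above the complex of the two partners at PBE0-D3(BJ)/def2-TZVP//B3LYP-D3(BJ)/def2-SVP in the gas phase lies 1.9 kcal/mol over the calculated value and counts as a hit.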